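A: Take what the forecaster could see: the two drawn structures, `COC(C)(C)/C=C/O` and `CO[C@@H](O)C=C(C)C`, the list of bonds that change, and the level and medium of the calculation. What it lacked was every number.

B: Then read the drawings for me, with labels.

A: The labelled reaction is `C[O:3][C:9](C)(C)/[CH:5]=[CH:4]/O>>C[O:3][C@@H:4](O)[CH:5]=[C:9](C)C`. In the reactant the methoxy oxygen O3 is bonded to C9, which also bears two methyl groups. C9 is bonded to C5, and C5 is double-bonded to C4, which carries the hydroxyl group. In the product O3 is bonded to C4. So C9-O3 breaks and C4-O3 forms. C4-C5 drops to a single bond, and C9-C5 rises to a double bond. The reacting atoms O3, C9, C5 and C4 make a ring of four at the transition state.

B: How did the forecaster argue about the height of the barrier?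

A: The forecaster reasoned that a shift of this kind through a four-membered arrangement is electronically disfavoured, so it expected a high barrier. It thought that two features would soften that. The forecaster argued that the two methyl groups would let C9 accept positive character when the oxygen departs. It reasoned that the hydroxyl group would push electron density toward C4 and make it a good partner for the incoming oxygen, but that reasoning is mistaken: an enol's hydroxyl enriches the far carbon, C5, and added density does not make a carbon a better electrophile. The forecaster pictured a methoxide-like oxygen bridging a cation-like carbon chain, and it expected that this would bring the barrier below that of a purely covalent shift.

B: And the look of the transition state?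

A: The forecaster judged the two sides to be close in energy, and it pictured the oxygen at roughly equal distance from its two carbons. It concluded that the transition state should be central. The forecaster thought that C9 would let the oxygen go readily, so it expected a stretched C9-O3. It expected C4-O3 to be slightly shorter, with the enol carbon thought to pull the oxygen in.

B: Now the geometry of the saddle point.

A: The calculation gives lengths of 2.33 Å for C9-O3 and 2.30 Å for C4-O3 at the transition state.

B: How are bond orders and charges defined before you quote any?

A: On that, the bond orders are of Wiberg's kind, in the IAO basis and the charges are IAO charges, at B3LYP-D3(BJ)/def2-SVP on the data set's geometries. The saddle point shows a bond order of 0.27 for C9-O3 at the transition state and a bond order of 0.28 for C4-O3. In the carbon chain the calculation gives a bond order of 1.46 for C9-C5 and a bond order of 1.39 for C4-C5.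

B: How far has each oxygen bond come?

A: On each in turn: C9-O3 has made 72% of its change in bond order, and C4-O3 has made 29% of its change in bond order. On the pair: the two forming and breaking bonds have made 51% of their change in bond order on average.

B: What about the charges on the three atoms the forecaster spoke of?

A: The calculation finds a charge of -0.63 e on O3, beside a charge of 0.19 e on C9 and a charge of 0.20 e on C4.

B: Then the energies. Under which convention?

A: For the energies, what follows is electronic energy at B3LYP-D3/TZVP in the gas phase wherever nothing else is named, with each barrier counted from the reactant as the data set optimised it on its own. The energies are the RGD1 data set's own, at B3LYP-D3/TZVP; the set assigned the saddle point to this reaction with a trained classifier and reports no path followed from it at a DFT level; bond orders and charges are ours, at B3LYP-D3(BJ)/def2-SVP on the data set's geometries. The data set lists this step in the opposite direction: the side told here as the reactant is the one that it lists as the product, and the barrier told here is counted from the data set's own energies of the saddle point and of that side. The calculation gives a barrier in electronic energy at B3LYP-D3/TZVP in the gas phase (above the reactant as the data set optimised it on its own) that comes to 49.5 kcal/mol.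

B: And the two sides against each other?

A: The calculation gives a reaction energy of -6.6 kcal/mol in electronic energy at B3LYP-D3/TZVP in the gas phase (between the molecules of the two sides, each as the data set optimised it on its own). For the way back it gives a reverse barrier of 56.1 kcal/mol in electronic energy at B3LYP-D3/TZVP in the gas phase (above the product as the data set optimised it on its own). At this level the two sides lie further apart in energy than the forecaster judged, with the product the lower.

B: Go through the verdicts item by item. The barrier?

A: On the barrier: the blind forecast of 38.0 kcal/mol for the barrier in electronic energy at B3LYP-D3/TZVP in the gas phase (above the reactant as the data set optimised it on its own) lies 11.5 kcal/mol under the calculated value.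

B: The position of the transition state?

A: On its position: the blind forecast that the transition state would be central holds: the saddle point is central.

B: The breaking bond?

A: On C9-O3: the blind forecast of 2.10 Å for C9-O3 at the transition state is 0.23 Å shorter than the calculated value.

B: And the forming one?

A: On C4-O3: the forecast of 2.05 Å for C4-O3 is 0.25 Å shorter than the calculated value.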